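`C[C:9]1=[C:8](C)[C@H:1](Oc2ccccc2)[C:5]1=O`

How far along its path does the saddle point of this ring opening lie, and is that ordinary for its class?

Start with the bonds that have to change: C5-C1, C5-C9, C8-C1 and C9-C8, all of them in this reaction: `C[C:9]1=[C:8](C)[C@H:1](Oc2ccccc2)[C:5]1=O>>C[C:9](/[C:8](C)=[CH:1]\Oc1ccccc1)=[C:5]=O`. The step drawn here, read from left to right, is an electrocyclic ring opening of a cyclobutenone to a vinylketene.

Take the reactant atom by atom. It is a four-membered ring of carbons, and the labels run round it in the order C1, C5, C9, C8 and back to C1. C5 is the carbonyl carbon of the ring, and it carries a doubly bonded oxygen. C9 and C8 are the two alkene carbons, joined by the ring's double bond, and each of them bears a methyl group. C9 is the alkene carbon joined to C5; C8 is the alkene carbon joined to C1. C1 is the saturated ring carbon: it bears one hydrogen and a phenoxy group, attached through that group's oxygen, and it is drawn with a defined configuration. The phenoxy group thus stands directly on one end of the bond that is to break, and the carbonyl carbon is the other end of that bond. The methyl groups stand on the atoms next to those two ends: one on C9, next to C5, and one on C8, next to C1.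

Now read the changes. C5-C1 breaks: this is the one ring bond that is lost, and the four-membered ring opens to a chain. No new bond forms between atoms that were unbonded in the reactant; the other three changes are changes of order. C5-C9 rises to a double bond. C5 keeps its oxygen, and it now has double bonds on both sides, to C9 and to that oxygen: this is the ketene unit. C8-C1 rises to a double bond. C9-C8 drops to a single bond, and it becomes the link in the middle of the chain.

The product is therefore an open chain running C5, C9, C8, C1, with the ketene oxygen at one end and the phenoxy group at the other. C9 and C8 each keep their methyl group, and C1, now an alkene carbon, keeps its hydrogen and its phenoxy group. The phenyl ring stays as it is, and reactant and product are isomers.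

How far have these changes come at the saddle point between the two structures?

Energies are electronic, at B3LYP-D3(BJ)/def2-SVP in the gas phase, counted from the minimum at the reactant end of the path; how far a bond has come means the share made of its change in Wiberg bond order between the path's two ends. The step has a barrier of 35.2 kcal/mol and a reaction energy of +2.1 kcal/mol. The saddle point in numbers: C5-C1 2.16 Å (bond order 0.38). The breaking bond has come 61% of its way at the saddle point; the 632 steps of its class computed alike show a median of 59%, eight of ten between 56% and 63%: this step lies inside that span. Up to a reaction energy of -1.5 kcal/mol, their median, these steps make up the half with the lower reaction energies, with saddle points at a median of 58%; the other half at 60%: in this class the bonds have come less far at the saddle points of the steps with the lower reaction energies; this step is of the half with the higher reaction energies. Its class beside two others computed alike, in the order of their median reaction energies; each gives that median and the median of how far the bonds have come at the saddle points: 258 steps of the kind a 1,3-dipolar cycloaddition of an azomethine ylide to an alkene: -43.0 kcal/mol, 27%; 195 steps of the kind a rearrangement of an isocyanide to a nitrile: -19.3 kcal/mol, 61%; this step's own class, 632 steps: -1.5 kcal/mol, 59%. A next step of this step's class has 4 points to allow for around the class's median: eight of ten or more of its steps keep within that; less far the lower that next step's reaction energy.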